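We have two bonds to settle in `C[SiH2:2][CH2:7]/[CH:9]=[CH:1]/c1cccnc1>>C[SiH2:2][C@@H:1](c1cccnc1)[CH:9]=[CH2:7]`: Si2-C7 breaks and Si2-C1 forms. As drawn, from left to right, this step is a 1,3-silyl shift of an allylsilane.

Let us read the drawing slowly. Silicon carries a methyl group and two hydrogens, and in the reactant it is bonded to C7, the methylene end of the three-carbon chain C7, C9, C1. C1 bears the pyridine ring. In the product C1 bears both the silicon and that same ring, and C7 is a terminal methylene. C7-C9 rises to a double bond, and C9-C1 drops to a single bond.

So we put two questions on the board. How high is the saddle point between these two structures? And when we say "the barrier" of this step, which number do we mean, given that one saddle point can be quoted in several kinds of energy?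

We need a convention before any number: what follows is electronic energy at ωB97M-V/def2-TZVP on geometries from B3LYP-D3(BJ)/def2-SVP in the gas phase, with each barrier counted from the reactant at its lowest located minimum, wherever nothing else is named. On that footing the step has a barrier that comes to 48.4 kcal/mol in electronic energy above the reactant at its lowest located minimum at ωB97M-V/def2-TZVP//B3LYP-D3(BJ)/def2-SVP in the gas phase.

Now we bring in the vibrations, starting with the zero-point term. With that term included, we write a barrier that comes to 47.3 kcal/mol in electronic energy with zero-point energy above the reactant at its lowest located minimum at ωB97M-V/def2-TZVP//B3LYP-D3(BJ)/def2-SVP in the gas phase. In the calculation, going from electronic energy to electronic energy with zero-point energy at B3LYP-D3(BJ)/def2-SVP in the gas phase lowers the barrier, counted from the reactant at its lowest located minimum, by 1.1 kcal/mol.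

Thermal terms come next, and for the enthalpy we write a barrier that comes to 46.9 kcal/mol in enthalpy above the reactant at its lowest located minimum at ωB97M-V/def2-TZVP//B3LYP-D3(BJ)/def2-SVP in the gas phase. Looking at the same move once again, going from electronic energy to enthalpy at B3LYP-D3(BJ)/def2-SVP in the gas phase lowers the barrier, counted from the reactant at its lowest located minimum, by 1.5 kcal/mol.

The next quantity is the one that enters a rate through transition state theory: the cost, at a stated temperature and standard state, of taking the starting structure to the saddle point.

For our step we have a barrier that comes to 48.7 kcal/mol in free energy (harmonic, 1 atm) above the reactant at its lowest located minimum at ωB97M-V/def2-TZVP//B3LYP-D3(BJ)/def2-SVP in the gas phase. Setting the two kinds of energy side by side, going from electronic energy to free energy (harmonic, 1 atm) at B3LYP-D3(BJ)/def2-SVP in the gas phase moves the barrier, counted from the reactant at its lowest located minimum, by 0.3 kcal/mol: the two values count as about the same.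

The low modes are the next thing to touch, and treating them after Grimme brings us to a barrier that comes to 48.1 kcal/mol in free energy (low modes after Grimme, 1 atm) above the reactant at its lowest located minimum at ωB97M-V/def2-TZVP//B3LYP-D3(BJ)/def2-SVP in the gas phase.

The standard state is the last setting on our list. With the harmonic modes we arrive at a barrier that comes to 48.7 kcal/mol in free energy (harmonic, 1 M) above the reactant at its lowest located minimum at ωB97M-V/def2-TZVP//B3LYP-D3(BJ)/def2-SVP in the gas phase. With the low modes after Grimme we arrive at a barrier that comes to 48.1 kcal/mol in free energy (low modes after Grimme, 1 M) above the reactant at its lowest located minimum at ωB97M-V/def2-TZVP//B3LYP-D3(BJ)/def2-SVP in the gas phase.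

Where does the step lead once silicon has reached C1?

The path has a 4.4 kcal/mol reaction energy in electronic energy between the minima at the two ends of the path at ωB97M-V/def2-TZVP//B3LYP-D3(BJ)/def2-SVP in the gas phase. The path also has a 6.3 kcal/mol reaction energy in electronic energy between the minima at the two ends of the path at B3LYP-D3(BJ)/def2-SVP in the gas phase.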